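`C1CC1[N+:1](=[CH2:5])[O-:4].CC/[CH:9]=[N:8]/C`

The bonds C5-C9 and O4-N8 have to be made in `C1CC1[N+:1](=[CH2:5])[O-:4].CC/[CH:9]=[N:8]/C>>CC[C@H:9]1[CH2:5][N:1](C2CC2)[O:4][N:8]1C`.

As drawn, from left to right, this step is a 1,3-dipolar cycloaddition of a nitrone to an imine.

This way round is one of two ways in which these two partners could add; calculation alone does not settle which way such partners take in an experiment.

What does each partner bring to these bonds? The nitrone `[CH2:5]=[N+:1]([O-:4])C1CC1` has its formal positive charge on N1, which bears a cyclopropyl group, a double bond to the methylene carbon C5 and a single bond to O4. O4 carries the formal negative charge. The imine `CC/[CH:9]=[N:8]/C` has a double bond between C9 and N8; C9 bears the ethyl group and a hydrogen, and N8 bears a methyl group.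

Which bonds change? The new bond C5-C9 links the methylene end of the nitrone to the imine carbon, and the new bond O4-N8 links the nitrone oxygen to the imine nitrogen. C5-N1 drops to a single bond, and C9-N8 drops to a single bond.

What is new in the product? `CC[C@H:9]1[CH2:5][N:1](C2CC2)[O:4][N:8]1C` holds one new ring of five atoms and carries no formal charges. C9 is now a stereocentre, and O4 stands between N1 and N8.

What shape does the transition state take? It is exo, and its reacting atoms form a ring of five atoms.

In the steps of this class two molecules meet at the saddle point; either barrier is a height above the separated molecules; energies, harmonic frequencies and geometries are from B3LYP-D3(BJ)/def2-SVP, gas phase.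

No vibration is ever at rest; what all of them keep at absolute zero is the zero-point energy, and its change enters the barrier.

A barrier of 25.6 kcal/mol with zero-point energy stands beside this step's electronic barrier of 24.1 kcal/mol: the correction is +1.5 kcal/mol.

A median correction of +2.0 kcal/mol comes from 65 counted steps of the class; the range +1.6 kcal/mol to +2.2 kcal/mol covers four of five; the step told here lies under that range.

Adding 2.0 kcal/mol to the electronic barrier of each of these steps gave the one with zero-point energy to within 0.4 kcal/mol in at least four cases in five: the margin to keep.

Here: 24.1 kcal/mol plus 2.0 kcal/mol makes 26.1 kcal/mol, against 25.6 kcal/mol computed: 0.5 kcal/mol apart, outside the margin.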